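Start with the drawn reactant of the 4-methylphenyl member, `Cc1ccc([SiH2:2][CH2:5][C:8]#[N:7])cc1`. Si2 carries two hydrogens, an aryl ring and the methylene carbon C5. C5 is joined to C8 of the cyano group, and N7 is the far end of that group.

What happens to these atoms? The reaction as drawn is `Cc1ccc([SiH2:2][CH2:5][C:8]#[N:7])cc1>>Cc1ccc([SiH2:2][N:7]=[C:8]=[CH2:5])cc1`. Si2-N7 forms and Si2-C5 breaks. C5-C8 rises to a double bond and C8-N7 drops to a double bond.

What is changed in the second member? Its reactant is `COc1ccccc1[SiH2:2][CH2:5][C:8]#[N:7]`, and the group on Si2 is now 2-methoxyphenyl. The varied group thus sits on the atom that gains one bond and loses another. The methyl group of the first member stands on the ring carbon opposite the one bound to Si2. The methoxy group stands on the ring carbon next to the one bound to Si2.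

What should this change do to the barrier? The forecaster pictured a transition state in which Si2 would be bound to C5 and to N7 at once. It reasoned that silicon would expand its coordination there and carry partial negative charge. The methyl group was thought to act through the ring alone and to do little. The methoxy oxygen should lean in at that point and donate into the silicon. That help was thought to be worth more than the ring-based differences between the two aryl groups. The forecaster expected the 2-methoxyphenyl member to have the lower barrier, and it guessed the size of the gap as well.

The setting, unless another is named: electronic energy, ωB97M-V/def2-TZVP//B3LYP-D3(BJ)/def2-SVP, the gas phase; a barrier is measured from the reactant at its lowest located minimum. On the direction of the effect: the blind forecast that the 2-methoxyphenyl member would have the lower barrier does not hold: the barrier in electronic energy above the reactant at its lowest located minimum at ωB97M-V/def2-TZVP//B3LYP-D3(BJ)/def2-SVP in the gas phase for the 4-methylphenyl member, 51.4 kcal/mol, is lower than that for the 2-methoxyphenyl member, 56.0 kcal/mol. The blind forecast of 2.5 kcal/mol for the gap by which the 2-methoxyphenyl member would lie below the other, both barriers taken in electronic energy above the reactant at its lowest located minimum at ωB97M-V/def2-TZVP//B3LYP-D3(BJ)/def2-SVP in the gas phase, came out 7.1 kcal/mol too large. In the calculation, the barrier in electronic energy above the reactant at its lowest located minimum at ωB97M-V/def2-TZVP//B3LYP-D3(BJ)/def2-SVP in the gas phase of the 4-methylphenyl member lies 4.6 kcal/mol below that of the 2-methoxyphenyl member.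

What do the two transition states look like? The varied group stands on Si2, and the bonds to ask about are the two at that atom. Bond orders are Wiberg bond orders in the IAO basis, at B3LYP-D3(BJ)/def2-SVP. Si2-C5 is further along than Si2-N7 at the transition state of the 4-methylphenyl member. Turning to the other member, at the transition state of the 2-methoxyphenyl member, Si2-N7 is less advanced than Si2-C5. The two members are about the same in the mean share of their change in bond order that the two forming and breaking bonds have made, the share of its change in bond order that Si2-N7 has made, the share of its change in bond order that Si2-C5 has made and the synchronicity, all at the transition state. As for the place of the saddle point on the path, the transition state is central in both members.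

Where does the step end? The reaction energy in electronic energy between the reactant and the product, each at its lowest located minimum at ωB97M-V/def2-TZVP//B3LYP-D3(BJ)/def2-SVP in the gas phase for the 2-methoxyphenyl member, 10.8 kcal/mol, and that for the 4-methylphenyl member, 10.5 kcal/mol, are about the same.

Does the gap between the members hang on the method? For the method that supplied the geometries, the barrier in electronic energy above the reactant at its lowest located minimum at B3LYP-D3(BJ)/def2-SVP in the gas phase for the 4-methylphenyl member, 54.4 kcal/mol, is lower than that for the 2-methoxyphenyl member, 59.2 kcal/mol.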